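`CC[c:3]1o[cH:9][cH:1][cH:7]1.FC(F)C[CH:6]=[O:4]`

The question is how the group on C3 of a furan alters the barrier for addition across an aldehyde carbonyl, and what else changes with it from member to member.

As drawn, C3 carries the varied group and stands next to the ring oxygen, C9 lies on the other side of that oxygen and carries hydrogen, and C6 is the carbonyl carbon of the aldehyde `O=CCC(F)F`, the partner in all four members. For the ethyl member the whole reaction is `CC[c:3]1o[cH:9][cH:1][cH:7]1.FC(F)C[CH:6]=[O:4]>>CC[C@:3]12O[C@H:9]([CH:1]=[CH:7]1)[C@@H:6](CC(F)F)[O:4]2`. In every member C9-C6 and C3-O4 form. C6-O4 drops to a single bond, C9-C1 and C7-C3 drop to single bonds, and C1-C7 rises to a double bond. The reacting atoms C3, O4, C6, C9, C1 and C7 form a ring of six atoms at the transition state.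

The members differ in what is attached to C3: the ethyl group in `CC[c:3]1[cH:7][cH:1][cH:9]o1`, the methoxy group in `CO[c:3]1[cH:7][cH:1][cH:9]o1`, bromine in `Br[c:3]1[cH:7][cH:1][cH:9]o1` and chlorine in `Cl[c:3]1[cH:7][cH:1][cH:9]o1`. That group sits directly on a reacting atom: C3 takes up O4, and C9, across the ring oxygen, takes up C6. The bromo and chloro members form one group, each with a halogen on C3. The ethyl member has carbon there and the methoxy member has oxygen.

The forecaster reasoned that the furan would supply the electrons and the aldehyde would accept them at C6, with positive character building up at C3. A group on C3 that could feed electron density into that centre should ease the reaction, and one that pulled density away should hinder it. The forecaster judged the methoxy group the strongest donor and expected the lowest barrier there. The ethyl group should come next as a mild donor. Both halogens should give barriers above it, since they would withdraw inductively and donate weakly. Bromine was thought to pull less than chlorine, so bromo should stay below chloro and chloro should carry the highest barrier of the four.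

For the energies, what follows is electronic energy at ωB97M-V/def2-TZVP on geometries from B3LYP-D3(BJ)/def2-SVP in the gas phase, with each barrier counted from the separated molecules, wherever nothing else is named. Each member's transition state is the exo one; the endo paths are not compared here. On the order of the four, the blind forecast that the barriers would rise in the order the methoxy member, the ethyl member, the bromo member and the chloro member holds as far as the calculation tells them apart: in rising order of the barrier in electronic energy above the separated molecules at ωB97M-V/def2-TZVP//B3LYP-D3(BJ)/def2-SVP in the gas phase: the methoxy member, 14.0 kcal/mol; the ethyl member, 19.4 kcal/mol; the chloro member, 21.9 kcal/mol, and the bromo member, 22.5 kcal/mol, about the same. The series spans a range of 8.5 kcal/mol between the lowest and the highest value of the barrier in electronic energy above the separated molecules at ωB97M-V/def2-TZVP//B3LYP-D3(BJ)/def2-SVP in the gas phase in the series.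

Next come the transition states themselves. Bond orders are Wiberg bond orders in the IAO basis, at B3LYP-D3(BJ)/def2-SVP. The transition state is central in all four members. Turning to the bond at the carbon that bears the group, in rising order of the length of C3-O4 at the transition state: the bromo member, 2.07 Å, and the chloro member, 2.07 Å, and the ethyl member, 2.07 Å, about the same; the methoxy member, 2.18 Å. The bond orders give a second view of that bond: in rising order of the share of its change in bond order that C3-O4 has made at the transition state: the methoxy member, 27%; the bromo member, 35%, and the chloro member, 35%, and the ethyl member, 36%, about the same.

At the other reacting carbon, the methoxy saddle point has a C9-C6 distance of 1.83 Å at the transition state of the methoxy member, beside a C9-C6 distance of 1.86 Å at the transition state of the ethyl member. The halogen members have a C9-C6 distance of 1.85 Å at the transition state of the bromo member and a C9-C6 distance of 1.86 Å at the transition state of the chloro member. At the transition state of the methoxy member, C9-C6 is further along than C3-O4, and C9-C6 stands at 66% of its change in bond order at the transition state of the methoxy member. At the transition state of the ethyl member, C9-C6 is further along than C3-O4, and C9-C6 stands at 63% of its change in bond order at the transition state of the ethyl member. For the halogens, C9-C6 is further along than C3-O4 at the transition state of the bromo member, and C9-C6 is further along than C3-O4 at the transition state of the chloro member.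

The last quantity belongs to the two ends of the reaction, the separate reactants and the product. With the product `CO[C@]12C=C[C@H](O1)[C@H](CC(F)F)O2`, the calculation gives a reaction energy for the methoxy member of -7.9 kcal/mol in electronic energy between the separate, relaxed molecules of the two sides at ωB97M-V/def2-TZVP//B3LYP-D3(BJ)/def2-SVP in the gas phase. The product `CC[C@@]12C=C[C@@H](O1)[C@@H](CC(F)F)O2` comes with a reaction energy for the ethyl member of -4.0 kcal/mol in electronic energy between the separate, relaxed molecules of the two sides at ωB97M-V/def2-TZVP//B3LYP-D3(BJ)/def2-SVP in the gas phase. The product `FC(F)C[C@@H]1O[C@@]2(Cl)C=C[C@@H]1O2` has a reaction energy for the chloro member of -3.0 kcal/mol in electronic energy between the separate, relaxed molecules of the two sides at ωB97M-V/def2-TZVP//B3LYP-D3(BJ)/def2-SVP in the gas phase. The product `FC(F)C[C@@H]1O[C@@]2(Br)C=C[C@@H]1O2` has a reaction energy for the bromo member of -2.4 kcal/mol in electronic energy between the separate, relaxed molecules of the two sides at ωB97M-V/def2-TZVP//B3LYP-D3(BJ)/def2-SVP in the gas phase.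

Does the reaction energy go along with the barrier here?

Among the four members, in every pair that differs in both, the lower barrier in electronic energy above the separated molecules at ωB97M-V/def2-TZVP//B3LYP-D3(BJ)/def2-SVP in the gas phase goes with the lower reaction energy between the separate, relaxed molecules of the two sides; in one further pair the barrier differs though the reaction energy does not.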